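Student: When `CC(C)(C)/[CH:3]=[CH:2]/[CH:5]=[CH2:1]` meets `FC(F)[CH:9]=[O:4]`, which bonds have to be made and broken, and how high is the barrier on each way of joining the two?

Tutor: Start with the bonds. Two bonds have to form, and they can be paired in two ways. In one pairing, C1-C9 forms and C3-O4 forms. In the other pairing, C3-C9 forms and C1-O4 forms. Nothing comes apart entirely in the drawing. Instead, C9-O4 drops to a single bond. Along the chain of the diene, C1-C5 and C2-C3 drop to single bonds, and the central C2-C5 rises to a double bond.

Now look at what tells the ends apart. C1 is a methylene end with two hydrogens, and C3 bears the tert-butyl group. On the aldehyde, C9 bears the difluoromethyl group, and O4 carries nothing else. So the two pairings give different rings. With C1-C9 and C3-O4, as in `CC(C)(C)/[CH:3]=[CH:2]/[CH:5]=[CH2:1].FC(F)[CH:9]=[O:4]>>CC(C)(C)[C@H:3]1[CH:2]=[CH:5][CH2:1][C@@H:9](C(F)F)[O:4]1`, the ring oxygen O4 stands between C3 and C9. With C3-C9 and C1-O4, as in `CC(C)(C)/[CH:3]=[CH:2]/[CH:5]=[CH2:1].FC(F)[CH:9]=[O:4]>>CC(C)(C)[C@H:3]1[CH:2]=[CH:5][CH2:1][O:4][C@@H:9]1C(F)F`, C3 and C9 are bonded to each other, and O4 stands between C9 and C1. Either way, the product has a ring of six atoms.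

The first pairing goes by the name meta and the second by the name ortho, and each comes in an endo and an exo form. That makes four paths. The endo meta path ends in `CC(C)(C)[C@H]1C=CC[C@@H](C(F)F)O1`, the exo ortho path in `CC(C)(C)[C@H]1C=CCO[C@@H]1C(F)F`, the exo meta path in `CC(C)(C)[C@H]1C=CC[C@H](C(F)F)O1` and the endo ortho path in `CC(C)(C)[C@H]1C=CCO[C@H]1C(F)F`. On all four, the reacting atoms form a ring of six atoms at the transition state.

Three things are open. How far has each new bond come at each transition state? How high is each barrier? And what differs between the transition states, and does any of it go along with those barriers?

Before we follow the paths, one convention: the charges are IAO charges and the bond orders are of Wiberg's kind, in the IAO basis, at B3LYP-D3(BJ)/def2-SVP. Take the bonds in turn. In the calculation, C1-C9 stands at 46% of its change in bond order at the transition state of the endo meta path, and C3-O4 stands at 28% of its change in bond order. Which of those two has come further? C1-C9 is further along than C3-O4 at the transition state of the endo meta path. Next, C3-C9 stands at 42% of its change in bond order at the transition state of the exo ortho path, and C1-O4 stands at 41% of its change in bond order. The optimised structures of the other two paths give these values: C1-C9 stands at 46% of its change in bond order at the transition state of the exo meta path, and C3-O4 stands at 29% of its change in bond order. Then, C3-C9 stands at 46% of its change in bond order at the transition state of the endo ortho path, and C1-O4 stands at 38% of its change in bond order.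

Where does each transition state stand on its path? The transition state of the endo meta path is early, and the transition state of the exo ortho path is central. Of the other two, the transition state of the exo meta path is early, and the transition state of the endo ortho path is central.

Now the heights, and one more convention: the level is ωB97M-V/def2-TZVP//B3LYP-D3(BJ)/def2-SVP in the gas phase, the energies are given in electronic energy and a barrier is counted from the separated molecules, unless something else is named. The four barriers come out in rising order of the barrier in electronic energy above the separated molecules at ωB97M-V/def2-TZVP//B3LYP-D3(BJ)/def2-SVP in the gas phase: the endo meta path, 15.7 kcal/mol, and the exo meta path, 16.2 kcal/mol, about the same; the endo ortho path, 22.6 kcal/mol; the exo ortho path, 27.1 kcal/mol. Take the two meta paths: the barrier in electronic energy above the separated molecules at ωB97M-V/def2-TZVP//B3LYP-D3(BJ)/def2-SVP in the gas phase of the exo meta path and that of the endo meta path lie 0.5 kcal/mol apart, which counts as about the same. The endo meta path and the exo meta path lie too close to name a winner. Across the two pairings, the barrier in electronic energy above the separated molecules at ωB97M-V/def2-TZVP//B3LYP-D3(BJ)/def2-SVP in the gas phase of the endo meta path lies 6.9 kcal/mol below that of the endo ortho path. Set against the exo ortho path, the barrier in electronic energy above the separated molecules at ωB97M-V/def2-TZVP//B3LYP-D3(BJ)/def2-SVP in the gas phase of the exo ortho path lies 11.4 kcal/mol above that of the endo meta path.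

What differs at the transition states? Take one atom at a time, and start with the oxygen. What charge does O4 carry on each path? The calculation sets the paths in rising order of the charge on O4 at the transition state: the endo meta path, -0.47 e, and the exo meta path, -0.47 e, about the same; the endo ortho path, -0.44 e; the exo ortho path, -0.41 e. Does the charge on O4 go along with the barrier here?

Among the four paths, in every pair that differs in both, the lower barrier in electronic energy above the separated molecules at ωB97M-V/def2-TZVP//B3LYP-D3(BJ)/def2-SVP in the gas phase goes with the more negative charge on O4 at the transition state.

Turn now to C9. The computed structures carry 0.14 e on C9 at the transition state of the endo meta path and 0.09 e on C9 at the transition state of the exo ortho path. Beside them stand 0.13 e on C9 at the transition state of the exo meta path and 0.11 e on C9 at the transition state of the endo ortho path. Does the charge on C9 go along with the barrier here?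

Among the four paths, in every pair that differs in both, the lower barrier in electronic energy above the separated molecules at ωB97M-V/def2-TZVP//B3LYP-D3(BJ)/def2-SVP in the gas phase goes with the more positive charge on C9 at the transition state; in two further pairs the barrier differs though that charge does not.

Now the reaction energies. The four paths line up in rising order of the reaction energy in electronic energy between the separate, relaxed molecules of the two sides at ωB97M-V/def2-TZVP//B3LYP-D3(BJ)/def2-SVP in the gas phase: the endo meta path, -35.7 kcal/mol; the exo meta path, -33.6 kcal/mol; the exo ortho path, -30.4 kcal/mol; the endo ortho path, -28.0 kcal/mol. Does the reaction energy go along with the barrier here?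

Among the four paths, in four of the five pairs that differ in both, the lower barrier in electronic energy above the separated molecules at ωB97M-V/def2-TZVP//B3LYP-D3(BJ)/def2-SVP in the gas phase goes with the lower reaction energy between the separate, relaxed molecules of the two sides, in the other one with the higher.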